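`COC(OC)[C:8](/[CH:2]=[CH:7]\[CH:6]=[CH2:5])=[C:4]=O`

Student: How much of the new C4-C5 bond exists at the transition state, and what does it cost to get there?

Tutor: Let us begin with the drawing and read it slowly: `COC(OC)[C:8](/[CH:2]=[CH:7]\[CH:6]=[CH2:5])=[C:4]=O>>COC(OC)[C:8]1=[CH:2][CH:7]=[CH:6][CH2:5][C:4]1=O`. As drawn, from left to right, this step is a six-electron ring closure of a dienylketene to a cyclohexa-2,4-dienone.

Start at C4, the ketene carbon. It carries the oxygen and is doubly bonded to C8. C8 bears a carbon with two methoxy groups and also starts the chain, which runs through C2, C7 and C6 and stops at C5, a methylene end. The chain holds two double bonds, C2-C7 and C6-C5, and the ketene supplies a third, C4-C8.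

Now look at the product. It holds a six-membered ring. Only one bond forms, C4-C5, and no bond breaks. The rest is a reshuffle: C4-C8, C2-C7 and C6-C5 each drop to a single bond, while C8-C2 and C7-C6 each rise to a double bond. The carbon-oxygen double bond stays as drawn.

Three questions stand open. How long is the new bond at the saddle point? How far have the five other bonds moved by then? And do the two atoms that meet change in charge on the way?

First, a convention: charges are IAO charges and bond orders are Wiberg bond orders in the IAO basis, at B3LYP-D3(BJ)/def2-SVP. Take the length. The saddle point has C4-C5 measuring 2.18 Å at the transition state, and the finished bond comes to C4-C5 measuring 1.53 Å at the product end of the path. The optimised structure shows a bond order of 0.31 for C4-C5 at the transition state. C4-C5 has covered 31% of the way to its product bond order.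

Turn to the other five. The two bonds that end up double show a bond order of 1.28 for C8-C2 and a bond order of 1.28 for C7-C6. The three that end up single show a bond order of 1.40 for C4-C8, a bond order of 1.54 for C2-C7 and a bond order of 1.57 for C6-C5. This is an early transition state. Along the path the bonds change in one stage.

And the two atoms that meet? They begin as C4 with a charge of 0.46 e at the reactant end of the path and C5 with a charge of -0.29 e. The saddle point has C4 with a charge of 0.40 e at the transition state and C5 with a charge of -0.33 e.

Now to the second part of your question, the cost. Energies are given in electronic energy at ωB97M-V/def2-TZVP//B3LYP-D3(BJ)/def2-SVP in the gas phase, unless something else is named, and a barrier is counted from the reactant at its lowest located minimum. How much does the height depend on the method used for the energy? With the saddle point and the minima on both sides kept as optimised at B3LYP-D3(BJ)/def2-SVP, the barrier in electronic energy above the reactant at its lowest located minimum in the gas phase comes to 9.2 kcal/mol at B3LYP-D3(BJ)/def2-SVP, 9.4 kcal/mol at B3LYP/6-31G(d), 11.2 kcal/mol at M06-2X/6-31G(d), 13.4 kcal/mol at ωB97X-D/def2-TZVP and 12.9 kcal/mol at ωB97M-V/def2-TZVP. Where does the step end? It comes out with a -29.2 kcal/mol reaction energy in electronic energy between the separate, relaxed molecules of the two sides at ωB97M-V/def2-TZVP//B3LYP-D3(BJ)/def2-SVP in the gas phase.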